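`C/[N:7]=[N+:8](\C)[N-:3]C1CC1.[CH:9]#[CH:6]>>C[N:7]1[N:8](C)[N:3](C2CC2)[CH:6]=[CH:9]1`

`C/[N:7]=[N+:8](\C)[N-:3]C(=O)C(F)(F)F.[CH:9]#[CH:6]>>C[N:7]1[N:8](C)[N:3](C(=O)C(F)(F)F)[CH:6]=[CH:9]1`

Each of the two reactions drawn here, read from left to right, is a 1,3-dipolar cycloaddition of an azimine to an alkyne.

One group is swapped between these two drawings: the cyclopropyl member carries a cyclopropyl ring on N3, and the trifluoroacetyl member carries a trifluoroacetyl group there. Everything else in the two drawings is identical. Each member starts from an open chain of three nitrogens, N7, N8 and N3. N7 and N8 each carry a methyl group, and N7 is double-bonded to N8. N8 has the formal positive charge and N3 the formal negative charge. The partner in both reactions is acetylene, with C9 and C6 joined by a triple bond. Two bonds form in each reaction: N7-C9 and N3-C6. No bond is drawn as breaking. N7-N8 drops to a single bond, and the triple bond C9-C6 becomes a double bond. The changed group sits directly on a reacting atom: N3 is one end of the nitrogen chain and takes one of the two new bonds. In the cyclopropyl member, a ring carbon is attached to N3; in the trifluoroacetyl member, a carbonyl carbon bearing a trifluoromethyl group is. Each product is a neutral five-membered ring of N7, N8, N3, C6 and C9, with a double bond between C6 and C9, methyl groups on N7 and N8, and the varied group on N3.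

The barriers are given in electronic energy, in the gas phase; no lower barrier is named where the two lie within 1.0 kcal/mol; both members' barriers are counted from the separated molecules; each structure is the one optimised at B3LYP-D3(BJ)/def2-SVP, whatever the level of its energy.

At B3LYP-D3(BJ)/def2-SVP, the cyclopropyl member has a barrier of 11.8 kcal/mol and the trifluoroacetyl member one of 6.5 kcal/mol; the gap is 5.3 kcal/mol, and the lower barrier is the trifluoroacetyl member's.

The cyclopropyl member's barrier stands at 16.0 kcal/mol and the trifluoroacetyl member's at 12.3 kcal/mol at ωB97M-V/def2-TZVP; the trifluoroacetyl member's is the lower by 3.7 kcal/mol.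

The change from B3LYP-D3(BJ)/def2-SVP to ωB97M-V/def2-TZVP moves the cyclopropyl member's barrier by +4.2 kcal/mol and the trifluoroacetyl member's by +5.8 kcal/mol; with its sign, as the trifluoroacetyl member's barrier less the cyclopropyl member's, the gap reads -5.3 kcal/mol and then -3.7 kcal/mol: a move of 1.6 kcal/mol.

Over 354 counted pairs, made of 297 reactions of this class, by size, the median move is 6.0 kcal/mol for a barrier and 0.5 kcal/mol for a gap, and eight gaps of ten move by 1.6 kcal/mol or less; 213 of the pairs have a gap that is called at B3LYP-D3(BJ)/def2-SVP: at ωB97M-V/def2-TZVP the order is kept in 187 of these, turned round in 1 and too close to call in 25; this pair is among those counted.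

If a further pair of this class is in question, take the gap at B3LYP-D3(BJ)/def2-SVP as the estimate of the gap at ωB97M-V/def2-TZVP, usually to within 1.6 kcal/mol; against a gap's 0.5 kcal/mol, a barrier's own median move is 6.0 kcal/mol: twice as much or more; what is counted is what the change of level does to a pair's gap, not the error of either level.

Worked on this pair: a move of 1.6 kcal/mol, within the allowance of 1.6 kcal/mol; the order of the two holds, with the trifluoroacetyl member the lower at B3LYP-D3(BJ)/def2-SVP as at ωB97M-V/def2-TZVP.

How often such an estimate holds was counted on some computed cases of the class; for further cases it may hold less often.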